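`CC(C)C/[C:6](=[N:9]\C)[CH:3]=[C:8](C)[CH3:7]`

The bonds to be made and broken are H7-N9, which forms, and H7-C7, which breaks, in the reaction `CC(C)C/[C:6](=[N:9]\C)[CH:3]=[C:8](C)[CH3:7]>>CC(C)C/[C:6]([NH:9]C)=[CH:3]/[C:8](C)=[CH2:7]`. As drawn, from left to right, this step is a [1,5] sigmatropic shift of hydrogen from a methyl group, cis to the imine carbon and facing the lone pair of nitrogen, to the nitrogen of a 1-azadiene, giving a dienamine. The reactant, `C/[N:9]=[C:6](/[CH:3]=[C:8](C)[CH3:7])CC(C)C`, is an azadiene whose two double bonds, C6-N9 and C8-C3, are joined through the single bond C3-C6. N9 carries a methyl group besides its link to C6 and holds no hydrogen. C6 bears an isobutyl group, C3 bears one hydrogen, and C8 carries two methyl groups, of which the one built on C7 holds H7. The product, `[CH2:7]=[C:8](C)/[CH:3]=[C:6](/CC(C)C)[NH:9]C`, is a dienamine in which N9 bears the former H7 and a methyl group. The two species are isomers, and neither has a formal charge. H7 passes from C7 to N9. C6-N9 drops to a single bond and C3-C6 rises to a double bond. C8-C3 drops to a single bond and C7-C8 rises to a double bond. C7, a methyl carbon on the reactant side, is a terminal methylene carbon on the product side, bonded to C8 and two hydrogens. C8 there carries one methyl group, C3 and C7. The energies are electronic, in the gas phase; the two levels differ in how the energy is computed, not in the structures: the geometries are those of B3LYP-D3(BJ)/def2-SVP; each reaction energy is taken between the reactant and the product, each at its lowest located minimum. This step's reaction energy reads 0.4 kcal/mol at M06-2X/def2-TZVP and 1.4 kcal/mol at ωB97M-V/def2-TZVP: a shift of +1.0 kcal/mol. Over 193 counted steps of this class, shifts run from +0.6 kcal/mol to +1.5 kcal/mol in eight cases of ten, with a median of +1.1 kcal/mol; among those counted, this step lies inside that span. With a further step of this class in hand, add 1.1 kcal/mol to the value at M06-2X/def2-TZVP, and the result estimates that step's reaction energy at ωB97M-V/def2-TZVP; 0.5 kcal/mol is the margin (how far that span reaches from its median); such a margin covers the move from one level to the other and says nothing of the error left at the second. This step by the rule: 0.4 kcal/mol plus 1.1 kcal/mol comes to 1.5 kcal/mol; the value computed at ωB97M-V/def2-TZVP is 1.4 kcal/mol; the difference, 0.1 kcal/mol, is inside the margin; taken over unchanged, the value at M06-2X/def2-TZVP would lie 1.0 kcal/mol from the one at ωB97M-V/def2-TZVP.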